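The drawn reaction `C/[N+:9]([CH2-:4])=[CH:3]\[C:8](C)=O.C[C:5]#[CH:2]>>C[N:9]1[CH2:4][CH:2]=[C:5](C)[C@H:3]1[C:8](C)=O` requires two new bonds, C3-C5 and C4-C2, and no pair of bonded atoms comes apart. As drawn, from left to right, this step is a 1,3-dipolar cycloaddition of an azomethine ylide to an alkyne. The left side holds two molecules. The ylide `[CH2-:4]/[N+:9](C)=[CH:3]/[C:8](C)=O` is an open chain running through C4, N9 and C3, with the positive formal charge on N9 and the negative one on C4. C4 is a methylene end, joined to N9 by a single bond, and a double bond links N9 to C3. A methyl group sits on N9. C3 carries one hydrogen and, through C8, an acetyl group. The alkyne `[CH:2]#[C:5]C` is propyne: C2 is its terminal carbon, with one hydrogen, and C5 bears a methyl group. The right side holds one molecule, `C[C:8](=O)[C@@H:3]1[C:5](C)=[CH:2][CH2:4][N:9]1C`, a neutral five-membered ring of one nitrogen and four carbons. C3-C5 joins the acetyl-bearing carbon of the ylide to the methyl-bearing carbon of the alkyne, and C4-C2 joins the methylene end to the terminal carbon. C5-C2 drops to a double bond, which lies in the ring. The double bond between N9 and C3 is drawn as a single bond on the right, and both formal charges are gone. C3 is drawn as a stereocentre of one configuration. Each reaction energy is the difference between the separate, relaxed molecules of the two sides: what the product side has, less what the reactant side has; the geometries, the harmonic frequencies and the energies all come from one level, B3LYP-D3(BJ)/def2-SVP in the gas phase; the class is one in which two molecules become one; free energies are for ideal gases at 298.15 K, each species at 1 atm. The correction of this step is +16.2 kcal/mol: its reaction energy is -70.7 kcal/mol in electronic energy and -54.5 kcal/mol in free energy. By itself the entropy term is +13.0 kcal/mol: of two molecules' translation and rotation only one molecule's is left in the product; zero-point energy and thermal enthalpy make up the other +3.2 kcal/mol of the correction. Taking every class together, over 22,021 computed steps in which two molecules become one, none larger than 28 non-hydrogen atoms, around a median of +18.1 kcal/mol, four in five of the corrections lie from +16.1 kcal/mol to +19.7 kcal/mol; for a step whose class is not counted, that gives: electronic reaction energy plus 18.1 kcal/mol, margin 2.0 kcal/mol. That margin comes from the classes counted, most of them cycloadditions, and does not hold for every class: many steps that join two molecules add only about 15 kcal/mol. In this class by itself 482 steps are counted: a median correction of +17.9 kcal/mol, with four in five from +16.3 kcal/mol to +19.5 kcal/mol; this step lies under that range. For a further step of the class: add 17.9 kcal/mol to its electronic reaction energy to obtain the one in free energy; margin 1.6 kcal/mol, that range's farthest reach from its median; the margins told here describe the correction's spread, not the reaction energy's accuracy. This step by the coarser rule: -52.6 kcal/mol, against -54.5 kcal/mol from the calculation, a gap of 1.9 kcal/mol, inside that rule's margin of 2.0 kcal/mol. The class's rule yields -70.7 kcal/mol plus 17.9 kcal/mol, that is -52.8 kcal/mol, and leaves 1.7 kcal/mol to the computed -54.5 kcal/mol: outside the class's margin of 1.6 kcal/mol; of the two the class's rule lands nearer.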